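I start with the drawing. The reactant is `O[C@@H]1[C@@H]2C[N:8]2[CH2:6]1`. N8 is a bridgehead nitrogen. It belongs to a three-membered ring and to a four-membered ring, and the two rings share the bond from N8 to a ring carbon. C6 is a methylene carbon bonded directly to N8. On its other side C6 is bonded to the carbon that carries the hydroxyl group. H6 is one of the hydrogens on C6.

Now the product, `O[C@@H]1[C@@H]2C[NH+:8]2[CH-:6]1`. The skeleton is unchanged. The former H6 now stands on N8, which carries a formal positive charge. C6 keeps one hydrogen and carries a formal negative charge. The two charged atoms are neighbours.

So the bookkeeping is short. C6-H6 breaks. N8-H6 forms. The hydrogen moves from one atom to the atom next to it, and nothing else in the drawing changes. I commit to that: one hydrogen, two bonds.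

Next I need an energy, and I fix the convention before I use any. From here on, what follows is electronic energy at B3LYP-D3(BJ)/def2-SVP in the gas phase wherever nothing else is named, with each barrier counted from the minimum at the reactant end of the path. The saddle point and the minima on both sides of it were optimised at B3LYP-D3(BJ)/def2-SVP. Every other level enters as a single point on those geometries.

What do I want to know? How high is the barrier at the geometry's own level? What do the other three levels give for it? How far does each stand from the geometry's own level, and in which direction? And what does the dispersion term do by itself?

The barriers come before anything else. For this hydrogen shift, the barrier in electronic energy above the minimum at the reactant end of the path in the gas phase, always with the saddle point and the minima on both sides as optimised at B3LYP-D3(BJ)/def2-SVP, comes to 86.5 kcal/mol at B3LYP-D3(BJ)/def2-SVP, 86.7 kcal/mol at B3LYP/def2-SVP, 87.9 kcal/mol at M06-2X/def2-TZVP and 87.7 kcal/mol at ωB97M-V/def2-TZVP.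

The reaction energy gets its own look. At the geometry's own level the product minimum comes with a reaction energy of 58.2 kcal/mol in electronic energy between the minima at the two ends of the path at B3LYP-D3(BJ)/def2-SVP in the gas phase. With the dispersion term left out I find a reaction energy of 58.7 kcal/mol in electronic energy between the minima at the two ends of the path at B3LYP/def2-SVP//B3LYP-D3(BJ)/def2-SVP in the gas phase. The next level yields a reaction energy of 57.7 kcal/mol in electronic energy between the minima at the two ends of the path at M06-2X/def2-TZVP//B3LYP-D3(BJ)/def2-SVP in the gas phase. The fourth level returns a reaction energy of 57.3 kcal/mol in electronic energy between the minima at the two ends of the path at ωB97M-V/def2-TZVP//B3LYP-D3(BJ)/def2-SVP in the gas phase.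

Now the shifts in the barrier, in the same order of levels. On the dispersion term: at B3LYP-D3(BJ)/def2-SVP, in electronic energy, the D3(BJ) dispersion term moves the barrier, counted from the minimum at the reactant end of the path, by 0.2 kcal/mol, which counts as about the same. Then the next level: set against B3LYP-D3(BJ)/def2-SVP, M06-2X/def2-TZVP//B3LYP-D3(BJ)/def2-SVP raises the barrier, counted from the minimum at the reactant end of the path, by 1.4 kcal/mol, both in electronic energy in the gas phase. And the fourth level: set against B3LYP-D3(BJ)/def2-SVP, ωB97M-V/def2-TZVP//B3LYP-D3(BJ)/def2-SVP raises the barrier, counted from the minimum at the reactant end of the path, by 1.1 kcal/mol, both in electronic energy in the gas phase.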